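In `C[C:6]#[N+:5][CH-:4]/[CH:3]=[C:8](/c1cccc(C(F)(F)F)c1)[CH3:7]>>C/[CH:6]=[N:5]/[CH:4]=[CH:3]\[C:8](c1cccc(C(F)(F)F)c1)=[CH2:7]`, the carbon that receives hydrogen, C6, carries a methyl group, and the carbon that gives it up, C7, is itself a methyl group on C8. C8 also carries a phenyl ring with a trifluoromethyl group meta to the point of attachment. As drawn, from left to right, this step is a [1,6] shift of hydrogen from a methyl group, cis to the dipole on the far carbon of the vinyl group, to the nitrile carbon of a C-vinyl nitrile ylide, giving a 2-azatriene. The reactant is an open chain of six heavy atoms, running C7, C8, C3, C4, N5, C6. N5 bears a formal positive charge and stands in a triple bond to the nitrile carbon C6. C4 bears a formal negative charge and one hydrogen. C3 also has one hydrogen and is joined to C8 by a double bond. C6 has two neighbours in the reactant, its methyl carbon and N5. H7 passes from C7 to C6: the H7-C6 bond forms and the H7-C7 bond breaks. C6 then has three neighbours, and C7, with two hydrogens, is the methylene end of the product. C7-C8 rises to a double bond, C8-C3 drops to a single bond, and C3-C4 rises to a double bond. The triple bond at the nitrile carbon is drawn as a double bond in the product, whose atoms bear no formal charge. The geometries are those optimised in the gas phase, and a solvent model enters by single-point energies on them; one level serves throughout, B3LYP-D3(BJ)/def2-SVP, and the energies are electronic; every barrier is taken from the reactant at its lowest located minimum. The barrier of this step is 12.7 kcal/mol in the gas phase, 13.9 kcal/mol in a conductor-like polarizable continuum model of acetonitrile: a change of +1.2 kcal/mol. Across the 166 steps counted in this class, a median shift of +1.2 kcal/mol is found, and a span of +0.8 kcal/mol to +1.5 kcal/mol for eight of ten; this step belongs to those counted and lies within that span. When a further step of the class is taken up, add 1.2 kcal/mol to its barrier in the gas phase to estimate the one in the conductor-like model of acetonitrile, the margin being 0.4 kcal/mol, the farthest that the span runs from its median; such a margin leaves the continuum model's own error aside. Put to this step, the rule gives 12.7 kcal/mol plus 1.2 kcal/mol, or 13.9 kcal/mol: to the tenth the barrier computed in the conductor-like model of acetonitrile; the barrier in the gas phase, left as it is, lies 1.2 kcal/mol from the value computed in the conductor-like model of acetonitrile.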